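Start with the groups on the reacting atoms in `C/[N:8]=[N+:1](\C)[N-:2]C(=O)C(F)(F)F.C1COC([C:9]#[CH:5])O1>>C[N:8]1[N:1](C)[N:2](C(=O)C(F)(F)F)[C:9](C2OCCO2)=[CH:5]1`. In the chain of three nitrogens, N8 carries a methyl group, N1 in the middle carries another methyl group and a formal positive charge, and N2 carries a trifluoroacetyl group and a formal negative charge. On the alkyne, C5 bears a hydrogen and C9 bears a dioxolane ring, joined through the ring carbon between the two oxygens.

Which bonds must change? Two bonds form, N8-C5 and N2-C9, and they close a ring of five atoms: N8, N1, N2, C9 and C5. As drawn, N8-N1 drops to a single bond and C5-C9 goes from triple to double.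

As drawn, from left to right, this step is a 1,3-dipolar cycloaddition of an azimine to an alkyne.

What should the substituents do to the barrier? The forecaster reasoned that the trifluoroacetyl group on N2 would spread out the negative charge and calm the dipole, which should raise the barrier. It thought that the acetal oxygens near C9 would pull electron density and slightly activate the alkyne.

How much energy should the step release? The forecaster reasoned that two strong sigma bonds would replace two pi bonds. It thought that the nitrogens would gain relief from charge separation, so the step should be strongly exothermic.

How high is the saddle point? The level is ωB97M-V/def2-TZVP//B3LYP-D3(BJ)/def2-SVP in the gas phase and the energies are given in electronic energy, unless something else is named; a barrier is counted from the complex of the two partners. On that convention the two partners face a barrier of 16.7 kcal/mol in electronic energy above the complex of the two partners at ωB97M-V/def2-TZVP//B3LYP-D3(BJ)/def2-SVP in the gas phase. The blind forecast of 16.0 kcal/mol for the barrier in electronic energy above the complex of the two partners at ωB97M-V/def2-TZVP//B3LYP-D3(BJ)/def2-SVP in the gas phase was 0.7 kcal/mol too low, which counts as a hit.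

What do the vibrations add? Zero-point energy is the vibrational energy that a molecule keeps even at absolute zero. With that term included, the saddle point stands at a barrier of 16.9 kcal/mol in electronic energy with zero-point energy above the complex of the two partners at ωB97M-V/def2-TZVP//B3LYP-D3(BJ)/def2-SVP in the gas phase. Enthalpy places it at a barrier of 15.9 kcal/mol in enthalpy above the complex of the two partners at ωB97M-V/def2-TZVP//B3LYP-D3(BJ)/def2-SVP in the gas phase.

Free energy is the next question. The harmonic treatment gives a barrier of 19.6 kcal/mol in free energy (harmonic, 1 atm) above the complex of the two partners at ωB97M-V/def2-TZVP//B3LYP-D3(BJ)/def2-SVP in the gas phase. For the other standard state the figure is a barrier of 19.6 kcal/mol in free energy (harmonic, 1 M) above the complex of the two partners at ωB97M-V/def2-TZVP//B3LYP-D3(BJ)/def2-SVP in the gas phase. With the low modes treated apart, the calculation arrives at a barrier of 18.5 kcal/mol in free energy (low modes after Grimme, 1 atm) above the complex of the two partners at ωB97M-V/def2-TZVP//B3LYP-D3(BJ)/def2-SVP in the gas phase. That treatment at the other standard state yields a barrier of 18.5 kcal/mol in free energy (low modes after Grimme, 1 M) above the complex of the two partners at ωB97M-V/def2-TZVP//B3LYP-D3(BJ)/def2-SVP in the gas phase.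

Where does the step lead? The path ends with a -52.8 kcal/mol reaction energy in electronic energy between the minima at the two ends of the path at ωB97M-V/def2-TZVP//B3LYP-D3(BJ)/def2-SVP in the gas phase. The calculation also holds a -53.7 kcal/mol reaction energy in electronic energy between the minima at the two ends of the path at B3LYP-D3(BJ)/def2-SVP in the gas phase. The blind forecast of -42.0 kcal/mol for the reaction energy in electronic energy between the minima at the two ends of the path at ωB97M-V/def2-TZVP//B3LYP-D3(BJ)/def2-SVP in the gas phase was 10.8 kcal/mol too high.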